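`O=C[NH:8][CH2:2][CH3:4]`

A formyl group and an ethyl group sit on the nitrogen N8 of `CCNC=O`, which reacts as `O=C[NH:8][CH2:2][CH3:4]>>O=C[NH+:8]=[CH-:2].[CH4:4]`. In this step a carbon-hydrogen bond forms, a carbon-carbon bond breaks, a carbon-hydrogen bond breaks and a carbon-nitrogen single bond becomes a double bond; the steps of its class, steps that start from one molecule, taken from two public data sets and computed anew, all share this pattern of bonds between the same elements. The class takes in which changing bonds share an atom and leaves out all else in a structure; in size the members go up to 10 non-hydrogen atoms. The reactant is one neutral molecule, a formamide: the formyl carbon bears the carbonyl oxygen and a hydrogen and is bonded to N8, which bears one hydrogen of its own. The ethyl group is attached to N8 through C2, a methylene carbon with two hydrogens, of which H2 is the one that reacts. C4 is the methyl carbon at the end of that group and carries three hydrogens. C2 is bonded to all three other named atoms, N8, C4 and H2, and C4 and H2 are not bonded to each other in the reactant. The bond C4-C2 breaks and the bond C2-H2 breaks, C4-H2 is the new bond that forms, and C2-N8 rises to a double bond. At the saddle point C2, C4 and H2 form a three-membered ring, with N8 outside it. The products are two separate molecules. In methane, `[CH4:4]`, C4 now bears the former H2 beside its three hydrogens. In `[CH-:2]=[NH+:8]C=O`, N8 carries a formal positive charge and C2, left with one hydrogen, a formal negative charge, across the new double bond. In this class one molecule passes through the saddle point; its barriers here are measured from the minimum at the reactant end of the path, at B3LYP-D3(BJ)/def2-SVP, on that level's own geometries and harmonic frequencies, the gas ideal at 1 atm, 298.15 K. Three terms lead from the electronic barrier to the free energy of activation: zero-point energy, thermal enthalpy, and minus the temperature times the entropy, each as a change. This step's barrier goes from 87.3 kcal/mol in electronic energy to 81.0 kcal/mol in free energy: by -6.3 kcal/mol. One molecule keeps its translation and nearly all its rotation: the entropy term alone comes to -1.1 kcal/mol. Over 89 counted steps of the class: a median correction of -5.5 kcal/mol, -6.4 kcal/mol to -4.3 kcal/mol for four in five; this step's correction lies inside that range. With only the electronic barrier of a further step in hand: take off 5.5 kcal/mol, keep 1.2 kcal/mol as margin; at least four of five counted steps lay inside. For this step the median correction gives 81.8 kcal/mol, the computed barrier 81.0 kcal/mol: a gap of 0.8 kcal/mol, inside the margin.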